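`C[Si](C)(C)[C:8]1=[C:5](Cl)[C:4](=O)[C:1](=[O:2])[N:7]1C>>C[Si](C)(C)/[C:8](=[N:7]\C)[C:5](Cl)=[C:4]=O.[C-:1]#[O+:2]`

`C[N:7]1[C:1](=[O:2])[C:4](=O)[C:5](Cl)=[C:8]1c1c(F)c(F)c(F)c(F)c1F>>C/[N:7]=[C:8](\c1c(F)c(F)c(F)c(F)c1F)[C:5](Cl)=[C:4]=O.[C-:1]#[O+:2]`

The two reactions drawn here belong to one class: read from left to right, each is a loss of carbon monoxide from a pyrrole-2,3-dione to an imidoylketene.

Same in both the trimethylsilyl member and the pentafluorophenyl member: a five-membered ring of one nitrogen and four carbons, carrying two adjacent carbonyl groups. Going round it, N7 bears a methyl group and is bonded to C1; C1 is the carbonyl carbon with O2; C4 is the neighbouring carbonyl carbon; C5 bears the chlorine and is double-bonded to C8; C8 is bonded back to N7. Two bonds break in each reaction and none forms: N7-C1 and C1-C4, both of them ring bonds, both at C1. That cuts C1 out of the ring. The products are carbon monoxide, made of C1 and O2 with C1-O2 as its triple bond, and an open-chain imidoylketene made of everything else. Along that chain, N7-C8 rises to a double bond, C5-C8 drops to a single bond and C4-C5 rises to a double bond. The methyl group stays on N7, the chlorine on C5 and the oxygen on C4.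

The one change between the members is the group on C8. In the trimethylsilyl member, a silicon atom with three methyl groups is bonded to C8. In the pentafluorophenyl member, a six-membered carbon ring with five fluorines is bonded to C8 through its one carbon that has no fluorine. C8 is neither end of a breaking bond. The group therefore stands on an atom that loses no bond, right next to N7, which loses one.

All barriers here are electronic energies in the gas phase; the zero of both barriers is the reactant at its lowest located minimum; no structure is optimised anew for either level: the geometries are those of B3LYP-D3(BJ)/def2-SVP; no lower barrier is named where the two lie within 1.0 kcal/mol.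

At B3LYP/def2-SVP the calculation gives 55.1 kcal/mol for the trimethylsilyl member and 49.0 kcal/mol for the pentafluorophenyl member; between the two lies a gap of 6.1 kcal/mol, the pentafluorophenyl member being the lower.

The trimethylsilyl member's barrier stands at 54.7 kcal/mol and the pentafluorophenyl member's at 48.2 kcal/mol at B3LYP-D3(BJ)/def2-SVP, a gap of 6.5 kcal/mol with the pentafluorophenyl member as the lower.

The trimethylsilyl member's barrier moves by -0.4 kcal/mol from B3LYP/def2-SVP to B3LYP-D3(BJ)/def2-SVP, the pentafluorophenyl member's by -0.8 kcal/mol: the gap (the pentafluorophenyl member's barrier less the trimethylsilyl member's) goes from -6.1 kcal/mol to -6.5 kcal/mol and so moves by 0.4 kcal/mol.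

Taking the counted pairs of the class together, 218 pairs of 155 reactions, by size, the median move is 0.6 kcal/mol for a barrier and 0.2 kcal/mol for a gap, and eight gaps of ten move by 0.3 kcal/mol or less; 154 of the pairs have a gap that is called at B3LYP/def2-SVP: at B3LYP-D3(BJ)/def2-SVP the order is kept in 147 of these, turned round in none and too close to call in 7; the count takes in this pair too.

As for a further pair of this class, what the gap is at B3LYP/def2-SVP serves as the estimate at B3LYP-D3(BJ)/def2-SVP, and eight of ten stay within 0.3 kcal/mol of that; the barriers themselves move at least twice as far: 0.6 kcal/mol in the median against 0.2 kcal/mol; how true either level is lies outside these numbers.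

This pair's own move of the gap, 0.4 kcal/mol, lies beyond the 0.3 kcal/mol that covers eight cases of ten; and the order stands: the lower barrier is the pentafluorophenyl member's at B3LYP/def2-SVP and at B3LYP-D3(BJ)/def2-SVP.

How often such an estimate holds was counted on some computed cases of the class; for further cases it may hold less often.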